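The forecaster had the drawn structures, the list of bonds that change, the endo, s-cis arrangement and the kind of energy asked for. It had no optimised geometry, no bond order and no energy.

What do the structures say? To name the two molecules, partner A is `[CH2:2]=[CH:9][C:7]1=[CH:3]CCC1`, which bears C2, C3, C7 and C9, and partner B is `[CH2:1]=[CH:4]C=O`, which bears C1 and C4. Partner A is a five-membered ring with a vinyl group on C7. The double bonds C2-C9 and C7-C3 each drop to a single bond. Between them C9-C7 rises to a double bond. In partner B the aldehyde group stands on C4, and C1 is a bare methylene end. C4-C1 drops to a single bond. C2-C4 forms and C3-C1 forms, so a new six-membered ring closes onto the five-membered one.

Which of the two new bonds would be the more advanced? The forecaster reasoned that electrons would flow from partner A into partner B. It reasoned that C1 should be the carbon of partner B most in want of electrons, so C3-C1 should be the more advanced bond. It expected the ring substitution at C3 to keep that bond from becoming very short. The forecaster thought that C2-C4 would trail, since C4 carries the aldehyde group. An uneven saddle point in a single step was what it expected.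

How high would the barrier be? The forecaster argued that the pairing of ends should be the less well matched of the two possible ones, and that this should add to the barrier. It also expected a cost for the freedom of motion that two molecules give up on joining.

Where on the path would the saddle point lie? The forecaster pictured forming bonds that would still be long and a four-carbon unit of partner A that would be only partly reshaped. It concluded that the saddle point should lie midway, which it called central.

Now the geometry of the optimised saddle point, whose reacting atoms form a ring of six. On the side of the aldehyde-bearing carbon it has C2-C4 measuring 2.56 Å at the transition state. The forecast of 2.40 Å for C2-C4 was 0.16 Å too short.

At the methylene end the same structure shows C3-C1 measuring 2.06 Å. For this contact, the forecast of 2.15 Å for C3-C1 was 0.09 Å too long, which counts as a hit.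

How far have the two bonds come? A word on terms: by bond order is meant the Wiberg bond order in the IAO basis, by charge the IAO charge, at B3LYP-D3(BJ)/def2-SVP. By that count, C2-C4 has made 22% of its change in bond order at the transition state, and C3-C1 has made 47% of its change in bond order. As a mean, the two forming bonds have made 34% of their change in bond order on average. On the position of the saddle point, the blind forecast that the transition state would be central does not hold: this is an early transition state.

That leaves the energy. As a convention, what follows is free energy (low modes after Grimme, 1 atm) at ωB97M-V/def2-TZVP on geometries from B3LYP-D3(BJ)/def2-SVP in the gas phase wherever nothing else is named, with each barrier counted from the separated molecules. The calculation finds a barrier of 30.2 kcal/mol in free energy (low modes after Grimme, 1 atm) above the separated molecules at ωB97M-V/def2-TZVP//B3LYP-D3(BJ)/def2-SVP in the gas phase. The blind forecast of 30.0 kcal/mol for the barrier in free energy (low modes after Grimme, 1 atm) above the separated molecules at ωB97M-V/def2-TZVP//B3LYP-D3(BJ)/def2-SVP in the gas phase was 0.2 kcal/mol too low, which counts as a hit.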